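Start at the reactant end of the path, where nothing has moved yet and the adduct is still whole, and write the step out with its labels: `COC(=O)[C@@:6]12[C@H](C(=O)C(F)(F)F)C[C@@H:1]([CH:2]=[CH:5]1)[O:8][C:4]2=O>>COC(=O)[C:6]1=[CH:5][CH:2]=[CH:1]C[C@H]1C(=O)C(F)(F)F.O=[C:4]=[O:8]`. The step drawn here, read from left to right, is a retro-Diels-Alder loss of carbon dioxide from the bicyclic adduct of a 2-pyrone and an alkene.

Read the adduct the way you read any cage on a drawing: find the bridgeheads. They are C6 and C1, and three bridges join them. One bridge is the alkene, with C5 bonded to C6 and C2 bonded to C1. The second is the lactone: C4 is a carbonyl carbon bonded to C6, O8 is the ring oxygen bonded to C1, and C4 and O8 are bonded to each other. The third bridge is the pair of saturated carbons from the alkene partner, a methine carbon on C6 and a methylene carbon on C1.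

Now look at what sits on and next to the reacting atoms. C6 is a quaternary carbon: besides C5, C4 and the methine carbon, it carries a methyl ester. The methine carbon beside it carries a trifluoroacetyl group, a ketone carbonyl bearing a trifluoromethyl group. C1 carries one hydrogen, along with O8, C2 and the methylene carbon. C5 and C2 carry one hydrogen each and no other group. C4 has its carbonyl oxygen and nothing else beyond C6 and O8.

Two bonds break, C6-C4 and C1-O8, and no bond forms between atoms that were unbonded. Those two breaks lift the lactone bridge out in one piece. C4 leaves with O8 and its carbonyl oxygen as carbon dioxide, `O=[C:4]=[O:8]`, and in that molecule O8-C4 rises to a double bond. The six-membered carbon ring stays behind, and its bonds shift. C6-C5 rises to a double bond, C2-C1 rises to a double bond, and C5-C2 drops to a single bond. The ring is now the cyclohexadiene `COC(=O)[C:6]1=[CH:5][CH:2]=[CH:1]C[C@H]1C(=O)C(F)(F)F`, with C6, C5, C2 and C1 in a row as its diene. The methyl ester stays on C6, now an alkene carbon, and the methine carbon keeps its hydrogen and its trifluoroacetyl group. The methylene carbon now sits between that methine carbon and C1.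

What remains to ask of the path is how far C6-C4 and C1-O8 have gone at the saddle point.

A bond's progress is the share made of its change in Wiberg bond order from end to end of the path; the energies, electronic, in the gas phase, at B3LYP-D3(BJ)/def2-SVP, count from the minimum at the reactant end of the path. 28.8 kcal/mol up to the saddle point, -17.7 kcal/mol from end to end of the path. The saddle point in numbers: C6-C4 1.89 Å (bond order 0.50) and C1-O8 2.06 Å (bond order 0.33). At the saddle point the two breaking bonds have come 54% of their way on the mean; its class, 246 steps computed alike, has a median of 54%, with eight of ten from 53% to 55%: this step lies at that median. Up to a reaction energy of -9.5 kcal/mol, their median, these steps make up the more downhill half, with saddle points at a median of 54%; the other half at 54%: within a point of each other: in this class the two halves do not part; this step is of the more downhill half. Beside two other classes computed alike, from the most downhill on, each with its median reaction energy and the median of how far the bonds have come at its saddle points: an oxidation of a sulfoxide to a sulfone by a peracid, 47 steps: -64.1 kcal/mol, 24%; this step's class, 246 steps: -9.5 kcal/mol, 54%; a [3,3]-sigmatropic shift of an allylic azide (Winstein rearrangement), 72 steps: +3.5 kcal/mol, 52%. Over the steps of this step's class the bond in C6-C4's place is the further along at the saddle point in 0 of every 100, the one in C1-O8's place in 100; in 0 the two are level or no call can be made; in this step C1-O8 is the further along. Within one point of the median of this step's class: there lie eight of ten or more of its steps, and so much a next step of the class has to allow for. On the same geometries the more reliable ωB97M-V/def2-TZVP gives this step a barrier of 35.8 kcal/mol and a reaction energy of -13.3 kcal/mol. At ωB97M-V/def2-TZVP the median reaction energy for the oxidation of a sulfoxide to a sulfone by a peracid would be about -78 kcal/mol in place of -64.1 kcal/mol.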